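`[Cl:5][C:7][Cl:8].CC[C:6]#[C:9]c1ccccc1OC>>CC[C:6]1=[C:9](c2ccccc2OC)[C:7]1([Cl:5])[Cl:8]`

`[Cl:5][C:7][Cl:8].CC[C:6]#[C:9]COC(C)=O>>CC[C:6]1=[C:9](COC(C)=O)[C:7]1([Cl:5])[Cl:8]`

Taken from left to right as drawn, each of the two reactions is an addition of a singlet carbene to an alkyne (a cyclopropene forms).

The 2-methoxyphenyl member and the acetoxymethyl member share the same carbene on the left-hand side: one carbon, C7, carrying Cl5 and Cl8. Beside it stands an alkyne, and in both members an ethyl group sits on the alkyne carbon C6. The other carbon of the triple bond is C9. That makes two molecules on the left-hand side and one on the right-hand side.

Two bonds are new on the right-hand side, C7-C6 and C7-C9, so C7 ties C6 and C9 into a ring. C6-C9, a triple bond on the left-hand side, is a double bond on the right-hand side. What is gone is the third bond between those carbons; no pair of atoms bonded on the left-hand side stands apart on the right-hand side. The drawn ring has three carbon atoms, and the saturated one bears both chlorines.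

The one group that is changed stands on C9. In the 2-methoxyphenyl member, C9 carries a benzene ring through a ring carbon, and the methoxy group sits on the neighbouring ring carbon, further off from the reacting atoms. In the acetoxymethyl member, C9 carries a methylene carbon, and the ester oxygen on that carbon lies further off. On each side of both reactions, the group is attached directly to C9, an atom whose bonds change, and on the right-hand side C9 is a ring atom next to C7 and C6.

Reactants and products keep the structures optimised at B3LYP-D3(BJ)/def2-SVP, where their harmonic frequencies are computed as well; right-hand side less left-hand side, taken between the separate, relaxed molecules of the two sides: that is either member's reaction energy; lower means more negative or less positive, and a lower member is named only where the two differ by more than 1.0 kcal/mol; neither the level nor the medium changes: each number is a reaction energy at B3LYP-D3(BJ)/def2-SVP in the gas phase; the conditions behind a free energy are an ideal gas at 1 atm for each molecule, and 298.15 K; both reactions join two molecules into one; the entropy lost with the free motion of two molecules enters only the free energy, with a plus sign.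

The 2-methoxyphenyl member's reaction energy in electronic energy amounts to -78.0 kcal/mol, the acetoxymethyl member's to -76.4 kcal/mol; the two differ by 1.6 kcal/mol, with the 2-methoxyphenyl member the lower.

For the reaction energy in free energy the calculation returns -61.5 kcal/mol for the 2-methoxyphenyl member and -58.8 kcal/mol for the acetoxymethyl member; the difference comes to 2.7 kcal/mol, and the lower value belongs to the 2-methoxyphenyl member.

The acetoxymethyl member's reaction energy less the 2-methoxyphenyl member's equals the energy of an exchange on paper, in which the acetoxymethyl member's reaction runs forwards and the 2-methoxyphenyl member's backwards.

The 2-methoxyphenyl member's reaction energy shifts by +16.5 kcal/mol between electronic energy and free energy; the acetoxymethyl member's shifts by +17.6 kcal/mol; the difference reads +1.6 kcal/mol in electronic energy and +2.7 kcal/mol in free energy and so changes by 1.1 kcal/mol.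

In this class, where 249 pairs of 147 reactions are counted, a reaction energy shifts by 15.8 kcal/mol in the median, a difference by 0.4 kcal/mol (sizes only); eight in ten differences change by 0.8 kcal/mol at most; 101 pairs can be ranked in electronic energy, and in free energy the ranking is unchanged in 63, reversed in none and lost, as too close, in 38; this pair was itself counted for the class.

If a further pair from the class is to be judged, the difference in electronic energy is kept as the estimate in free energy, with 0.8 kcal/mol either way covering eight cases out of ten; of the 101 ranked pairs the ranking survives in 63; one reaction energy alone shifts by 15.8 kcal/mol in the median, at least double the 0.4 kcal/mol of a difference; the counts compare one setting with the other and give no verdict on the harmonic treatment.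

For this pair the rule is off by 1.1 kcal/mol, a miss outside the 0.8 kcal/mol that covers eight pairs in ten; the 2-methoxyphenyl member stays the lower member, in electronic energy and in free energy.

How often such an estimate holds was counted on some computed cases of the class; for further cases it may hold less often.

For steps of this kind the more reliable ωB97M-V/def2-TZVP puts the electronic reaction energy about 6 kcal/mol higher than B3LYP-D3(BJ)/def2-SVP does.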